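Two bonds have to be made and none has to be broken in `C[C:5]#[N+:7][N-:3]c1ccccc1.CC(=O)[C:8]#[CH:1]>>CC(=O)[c:8]1[c:5](C)[n:7][n:3](-c2ccccc2)[cH:1]1`: C5-C8 and N3-C1 are the new ones. As drawn, from left to right, this step is a 1,3-dipolar cycloaddition of a nitrile imine to an alkyne.

In `C[C:5]#[N+:7][N-:3]c1ccccc1` the carbon C5 carries a methyl group and is joined by a triple bond to N7, which bears the formal positive charge; N7 is joined to N3, which bears the formal negative charge and the phenyl group. In `[CH:1]#[C:8]C(C)=O` the carbon C8 carries the acetyl group, C1 carries a hydrogen, and the two are joined by a triple bond. C5 is bonded to C8 and N3 to C1, so a ring closes through C5, N7, N3, C1 and C8. The drawn product `CC(=O)[c:8]1[cH:1][n:3](-c2ccccc2)[n:7][c:5]1C` contains a five-membered ring. The acetyl group stays on C8, the methyl group on C5 and the phenyl group on N3, while C1 keeps its hydrogen. C5-N7 and C8-C1, each drawn as a triple bond on the left, are ring bonds on the right, and N7 and N3 bear no formal charge there.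

The structures leave open the height of the path and the place of its transition state, and for these the calculation has to be consulted. For the energies below, the level here is B3LYP-D3(BJ)/def2-SVP in the gas phase and the kind of energy electronic energy, save where another is named; a barrier is measured from the complex of the two partners. For the bonds, bond orders are Wiberg bond orders in the IAO basis.

The atoms to look at are the pairs C5 with C8 and N3 with C1. At 1% of the stretch of the path in which the bonds change the electronic energy at B3LYP-D3(BJ)/def2-SVP in the gas phase is 6.0 kcal/mol above the complex of the two partners, with C5-C8 at 2.75 Å (bond order 0.05), N3-C1 at 2.49 Å (0.10).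

Where does the transition state lie? The transition state lies at 24% of the stretch of the path in which the bonds change.

How high does it stand? The climb comes out as an 8.6 kcal/mol barrier at B3LYP-D3(BJ)/def2-SVP in the gas phase, in electronic energy, above the complex of the two partners. Beside it stands a 9.6 kcal/mol barrier at ωB97M-V/def2-TZVP//B3LYP-D3(BJ)/def2-SVP in the gas phase, in electronic energy, above the complex of the two partners.

How far have the two forming bonds come at the transition state, judged by their bond orders? Early or late is judged here by the bond orders: on average the two forming bonds have come 16% of their way at the transition state (early under 40%, late over 60%), which makes it early; the place on the way, in per cent of the stretch, is a second measure. Along the path the bonds change in one stage.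

The atoms of the two new bonds, C5-C8 and N3-C1, are the ones to look at next. At 51% of the stretch of the path in which the bonds change the electronic energy at B3LYP-D3(BJ)/def2-SVP in the gas phase is 2.4 kcal/mol below the complex of the two partners, with C5-C8 at 2.06 Å (bond order 0.54), N3-C1 at 1.98 Å (0.58). The path goes on beyond the point at 51% of that stretch: the energy there is still 100.9 kcal/mol above the minimum at the product end of the path. The calculation gives a reaction energy of -103.3 kcal/mol at B3LYP-D3(BJ)/def2-SVP in the gas phase, in electronic energy, between the minima at the two ends of the path.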